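Start with the two partners as drawn. In `COC(=O)[N-:3][N+:6](C)=[CH2:7]` the nitrogen N3 carries the formal negative charge and a methoxycarbonyl group, an ester-type group joined to N3 through its carbonyl carbon. Its neighbour N6 carries the formal positive charge and a methyl group, and it is joined by a double bond to C7, a methylene end. In `C[C:8](CO)=[CH2:1]` the alkene has two different ends. C1 is a methylene end with only hydrogens on it. C8 carries a methyl group and a hydroxymethyl group, and it has no hydrogen of its own.

The whole step reads `COC(=O)[N-:3][N+:6](C)=[CH2:7].C[C:8](CO)=[CH2:1]>>COC(=O)[N:3]1[N:6](C)[CH2:7][CH2:1][C@:8]1(C)CO`.

The step drawn here, read from left to right, is a 1,3-dipolar cycloaddition of an azomethine imine to an alkene.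

Now read the drawing atom by atom. Two bonds form: C7-C1 is one new bond and N3-C8 is the other. C7-N6 drops to a single bond, and C1-C8 drops to a single bond. The product as drawn holds a five-membered ring with its two nitrogens side by side, and it carries no formal charges. N6 keeps its methyl group and N3 keeps its ester-type group. C8 ends up bonded to four atoms other than hydrogen: N3, C1, and the carbons of its methyl and hydroxymethyl groups. This path runs through the exo transition state.

Now for the path itself. Unless the sentence names something else, read every energy as electronic energy at B3LYP-D3(BJ)/def2-SVP in the gas phase and every barrier as measured from the complex of the two partners. By bond order is meant the Wiberg bond order in the IAO basis, by charge the IAO charge. The path runs in one stage.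

Where on the path does the transition state lie, and how far apart do the atoms of C7-C1 and N3-C8 stand there? At 36% of the stretch of the path in which the bonds change, the electronic energy at B3LYP-D3(BJ)/def2-SVP in the gas phase is 6.2 kcal/mol above the complex of the two partners, with C7-C1 at 2.24 Å (bond order 0.33), N3-C8 at 2.46 Å (0.17).

How far have the two forming bonds come in bond order at that point? The two forming bonds have made 26% of their change in bond order at the transition state, on average: by that measure (under 40% early, over 60% late) it is early; where it lies on the way, in per cent of the stretch, is another measure.

How high is the barrier that the two partners have to get over? The calculation gives a 6.2 kcal/mol barrier above the complex of the two partners, in electronic energy at B3LYP-D3(BJ)/def2-SVP in the gas phase, and beside it stands a 9.4 kcal/mol barrier above the complex of the two partners, in electronic energy at ωB97M-V/def2-TZVP//B3LYP-D3(BJ)/def2-SVP in the gas phase.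

On the other side of the top, what do C7-C1 and N3-C8 look like? At 98% of the stretch of the path in which the bonds change, the electronic energy at B3LYP-D3(BJ)/def2-SVP in the gas phase is 31.8 kcal/mol below the complex of the two partners, with C7-C1 at 1.54 Å (bond order 0.98), N3-C8 at 1.68 Å (0.82).

The path goes on beyond the point at 98% of that stretch: the energy there is still 13.7 kcal/mol above the minimum at the product end of the path. The step has a -45.5 kcal/mol reaction energy between the minima at the two ends of the path, in electronic energy at B3LYP-D3(BJ)/def2-SVP in the gas phase.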